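`CC(C)[N:9]=[N+:8]=[N-:6].COC(=O)C[C:7]#[CH:4]>>COC(=O)C[c:7]1[n:6][n:8][n:9](C(C)C)[cH:4]1`

`N#CC[N:9]=[N+:8]=[N-:6].COC(=O)C[C:7]#[CH:4]>>COC(=O)C[c:7]1[n:6][n:8][n:9](CC#N)[cH:4]1`

The two reactions shown share their class: either one, taken from left to right as drawn, is a 1,3-dipolar cycloaddition of an azide to an alkyne.

One group on N9 separates the two drawings: the isopropyl member carries an isopropyl group there, the cyanomethyl member a cyanomethyl group. On the left-hand side of each reaction stand two molecules: an organic azide with its nitrogen chain N9, N8, N6, and an alkyne, a methyl ester whose methylene carries the triple bond C4-C7, with C4 as the terminal carbon. On the right-hand side of each stands one molecule, a triazole with a ring of five atoms. The right-hand side has two bonds that the left-hand side lacks: N9-C4 forms, and N6-C7 forms. The triple bond between C4 and C7 is gone, and those two carbons are joined by a ring bond. The open azide chain is gone too, along with the formal charges on N8 and N6, and N8-N6 is a ring bond. The changed group stands directly on N9, an atom whose bonds change: at the end of the azide chain on the left, on a ring nitrogen next to C4 on the right. In the isopropyl member N9 holds the central carbon of the group. In the cyanomethyl member N9 holds the methylene, and the cyano group is attached to that methylene.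

Neither the kind of energy nor the medium changes: each number is an electronic reaction energy in the gas phase; lower means further towards the negative; at 1.0 kcal/mol or less apart, two reaction energies are too close to call; the same structures, those optimised at B3LYP-D3(BJ)/def2-SVP, are used at both levels; right-hand side less left-hand side, taken between the separate, relaxed molecules of the two sides: that is either member's reaction energy.

At B3LYP-D3(BJ)/def2-SVP the reaction energy of the isopropyl member is -78.1 kcal/mol and that of the cyanomethyl member -77.5 kcal/mol; neither is named as the lower, since 0.6 kcal/mol is too close to call.

Taken at ωB97M-V/def2-TZVP, the reaction energy is -77.9 kcal/mol in the isopropyl member's case and -76.7 kcal/mol in the cyanomethyl member's; the difference comes to 1.2 kcal/mol, and the lower value belongs to the isopropyl member.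

Run the cyanomethyl member's reaction forwards and the isopropyl member's backwards, on paper: the energy of that exchange is the cyanomethyl member's reaction energy less the isopropyl member's.

Between B3LYP-D3(BJ)/def2-SVP and ωB97M-V/def2-TZVP the shifts in reaction energy are +0.2 kcal/mol for the isopropyl member, +0.8 kcal/mol for the cyanomethyl member; that takes the difference from +0.6 kcal/mol to +1.2 kcal/mol: a change of 0.6 kcal/mol.

In this class, where 420 pairs of 327 reactions are counted, the median sizes are 0.6 kcal/mol for the shift of a reaction energy and 0.4 kcal/mol for the change of a difference; in eight pairs out of ten the change stays at 0.8 kcal/mol or less; ranking is possible at B3LYP-D3(BJ)/def2-SVP for 264 pairs: at ωB97M-V/def2-TZVP the ranking comes out the same in 237, opposite in none, too close to call in 27; this pair was itself counted.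

For one more pair from the class, the difference at ωB97M-V/def2-TZVP can be put equal to the one at B3LYP-D3(BJ)/def2-SVP, a rule that is off by 0.8 kcal/mol or less eight times out of ten; in 237 of the 264 ranked pairs the lower member stays the same; one reaction energy alone shifts by 0.6 kcal/mol in the median, more than the 0.4 kcal/mol of a difference but short of double; the 0.8 kcal/mol reflects how the differences scatter, not how accurate either level is.

This pair: a change of 0.6 kcal/mol in the difference, within the 0.8 kcal/mol that covers eight pairs in ten; at B3LYP-D3(BJ)/def2-SVP no lower member can be named, while at ωB97M-V/def2-TZVP the isopropyl member lies lower.

How often such an estimate holds was counted on some computed cases of the class; for further cases it may hold less often.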